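Bonds to make and break, by label, read off this drawing: `C[C:1]1(C)[O:6][CH:5]=[C:4]1c1ccc(C(F)(F)F)cc1>>C[C:1](C)=[C:4](c1ccc(C(F)(F)F)cc1)[CH:5]=[O:6]`. As drawn, from left to right, this step is a four-electron ring opening of a 2H-oxete. O6-C1 breaks, and no bond joins two atoms that start apart. The remaining changes are changes of bond order between atoms already joined. O6-C5 rises to a double bond, C4-C1 rises to a double bond, and C5-C4 drops to a single bond. The reactant `C[C:1]1(C)[O:6][CH:5]=[C:4]1c1ccc(C(F)(F)F)cc1` is a four-membered ring of C1, C4, C5 and O6, with C4 and C5 doubly bonded to each other. C1 carries two methyl groups beside its ring bonds to O6 and C4. C5 carries one hydrogen and is bonded to O6. C4 carries the aryl group, a benzene ring with a trifluoromethyl group para to the point of attachment. Neither C1 nor C4 bears a hydrogen. The product `C[C:1](C)=[C:4]([CH:5]=[O:6])c1ccc(C(F)(F)F)cc1` is an aldehyde, with C5 as its carbonyl carbon and O6 as its carbonyl oxygen. In it C4 is an alkene carbon holding the aryl group and the aldehyde carbon, and C1 is its alkene partner holding the two methyl groups. A barrier is counted from the reactant at its lowest located minimum; one level serves throughout, B3LYP-D3(BJ)/def2-SVP, and the energies are electronic; no structure was relaxed in a solvent model: each such model acts on the gas-phase geometries as they are. For this step a barrier of 24.1 kcal/mol in the gas phase stands beside one of 22.9 kcal/mol in a conductor-like polarizable continuum model of toluene, and the shift is -1.2 kcal/mol. With 318 steps of this class counted, the same change of medium shifts the barrier by -0.9 kcal/mol in the median, and by -1.3 kcal/mol to -0.4 kcal/mol in eight of ten; this step is one of the counted; it lies within that span. Turning to a further step of this class, take 0.9 kcal/mol off its barrier in the gas phase to estimate the one in the conductor-like model of toluene, in most cases within 0.5 kcal/mol, the span's greatest distance from the median; the margin tells how well the one medium's barrier can stand in for the other's, nothing on the continuum model's accuracy; the margin of this class is larger than half of its median shift (0.5 kcal/mol against 0.9 kcal/mol): in eight of ten counted steps the barrier shifts the same way, by -1.3 kcal/mol at one end and -0.4 kcal/mol at the other. This step's barrier by the rule is 24.1 kcal/mol less 0.9 kcal/mol, which is 23.2 kcal/mol; computed in the conductor-like model of toluene, the barrier is 22.9 kcal/mol, a distance of 0.3 kcal/mol, inside the margin; had nothing been taken off, 1.2 kcal/mol would lie between the two.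

How often such an estimate holds was counted on some computed cases of the class; for further cases it may hold less often.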